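`COC(OC)[C@H:3](C(C)C)[C:8](=O)[N:4]=[N+:5]=[N-:1]`

Next to the reacting atoms stand two groups, both on C3: a dimethyl acetal carbon with its two methoxy groups, and an isopropyl group. C3 also carries one hydrogen and the carbonyl carbon C8, so four different groups surround it and it is a stereocentre. The reaction as drawn is `COC(OC)[C@H:3](C(C)C)[C:8](=O)[N:4]=[N+:5]=[N-:1]>>COC(OC)[C@H:3](C(C)C)[N:4]=[C:8]=O.[N:5]#[N:1]`. As drawn, from left to right, this step is a Curtius rearrangement.

The starting molecule is an acyl azide. C8 bears the carbonyl oxygen and the azide chain of N4, N5 and N1, and a single bond joins C8 to N4. Along the chain, N4 is drawn with a double bond to N5, and N5 with a double bond to N1. N5 carries a formal plus charge and N1 a formal minus charge.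

Two bonds break in this step: C3-C8, which ties the carbonyl carbon to the carbon framework, and N4-N5, which splits the azide chain. One new bond appears: C3-N4 forms. C8-N4 rises to a double bond, and N5-N1 rises to a triple bond.

The products are `COC(OC)[C@@H:3]([N:4]=[C:8]=O)C(C)C`, an isocyanate with N4 now on C3, and `[N:5]#[N:1]`, free dinitrogen made of N5 and N1. Neither product carries a formal charge. As drawn, C3 keeps its stereo arrangement, with N4 in the place that C8 held. No bond inside the acetal or the isopropyl group changes.

On geometries from B3LYP-D3(BJ)/def2-SVP throughout: electronic energies in the gas phase, with barriers from the reactant at its lowest located minimum. From B3LYP/def2-SVP to B3LYP-D3(BJ)/def2-SVP this step's barrier goes from 35.1 kcal/mol to 35.5 kcal/mol: by +0.4 kcal/mol. Of its class 203 steps are computed alike: for them that move has a median of +0.3 kcal/mol, and eight of ten lie between -0.2 kcal/mol and +0.6 kcal/mol: this step lies inside that span. A small median move, +0.3 kcal/mol: on a next step of this class computed alike allow for 0.5 kcal/mol around the barrier at B3LYP/def2-SVP with the median added: so near the sum came to the barrier at B3LYP-D3(BJ)/def2-SVP in eight of ten or more of these steps. Tried on this step: 35.4 kcal/mol expected, 35.5 kcal/mol found at B3LYP-D3(BJ)/def2-SVP: off by 0.1 kcal/mol, inside the allowance. B3LYP-D3(BJ)/def2-SVP puts this step's barrier too high: on the same geometries ωB97M-V/def2-TZVP gives 27.9 kcal/mol.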